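The bonds to be broken in `CO[C:8]1=[C:5](c2ccncc2)[CH2:9][C:6](=O)[O:4][CH2:7]1>>CO[C:8]([C:5](c1ccncc1)=[CH2:9])=[CH2:7].O=[C:6]=[O:4]` are C9-C6 and C7-O4, and no sigma bond appears between atoms that were unbonded on the left.

The step drawn here, read from left to right, is a retro-hetero-Diels-Alder loss of carbon dioxide from a 3,6-dihydro-2-pyranone to a diene.

On the left stands one neutral molecule, a six-membered ring that contains an ester group and one carbon-carbon double bond. On the right stand two neutral molecules: an open-chain diene and carbon dioxide. Within the ring, C6 is the carbonyl carbon of the ester and O4 is the ester oxygen, and C6 is also joined to the methylene carbon C9. The methylene carbon C7 is the ring partner of O4. Breaking C9-C6 separates C9 from the carbonyl carbon, and breaking C7-O4 separates C7 from the ester oxygen. The unit cut out in this way is C6 with its two oxygens, and it leaves as carbon dioxide, in which O4-C6 rises to a double bond. The four carbons C9, C5, C8 and C7 make up the chain of the diene. In that chain, C9-C5 rises to a double bond and C8-C7 rises to a double bond, while C5-C8 drops to a single bond. C9 and C7 each bear two hydrogens and become the methylene ends of the diene. The inner carbon C5 bears a pyridine ring, joined through the carbon para to the ring nitrogen, and the inner carbon C8 bears a methoxy group.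

Both reaction energies are taken between the separate, relaxed molecules of the two sides, the reactant side's energy being taken off the product side's; geometries, harmonic frequencies and energies are all computed at B3LYP-D3(BJ)/def2-SVP in the gas phase; throughout this class one molecule becomes two; each species counts as an ideal gas at 1 atm, 298.15 K. For this step the calculation gives a reaction energy of -0.9 kcal/mol in electronic energy and of -14.9 kcal/mol in free energy: its correction is -14.0 kcal/mol. By itself the entropy term is -11.3 kcal/mol: each of the two products has translation and rotation of its own, where the one reactant had a single share; zero-point energy and thermal enthalpy make up the other -2.7 kcal/mol of the correction. Over all 8,144 computed steps in which one molecule becomes two, whatever their class, none larger than 24 non-hydrogen atoms, the median of the corrections is -15.1 kcal/mol and four in five fall between -17.1 kcal/mol and -13.3 kcal/mol; without a class to go by, the estimate is the electronic reaction energy less 15.1 kcal/mol, give or take 2.0 kcal/mol. The margin is too narrow for some kinds of splitting, though, which take off about 18 kcal/mol. Among 492 counted steps of this class the median correction is -14.5 kcal/mol; -15.2 kcal/mol to -13.7 kcal/mol holds four in five; this step's own correction lies inside that range. For a further step of the class: take 14.5 kcal/mol off its electronic reaction energy to obtain the one in free energy; margin 0.8 kcal/mol, that range's farthest reach from its median; a margin here is on the correction alone, not on the reaction energy's own accuracy. For this step the count of molecules alone leads to -16.0 kcal/mol, the calculation to -14.9 kcal/mol: a gap of 1.1 kcal/mol, inside the count's margin of 2.0 kcal/mol. By the class's median, -0.9 kcal/mol less 14.5 kcal/mol, the estimate for this step is -15.4 kcal/mol: a gap of 0.5 kcal/mol to the computed -14.9 kcal/mol, inside the class's margin of 0.8 kcal/mol; of the two the class's rule lands nearer.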